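Look at the groups on the reacting atoms, here in the reaction as drawn: `COCC[S:6][O:1][CH2:7][C:9]#[CH:8]>>COCC[S@@:6]([CH:8]=[C:9]=[CH2:7])=[O:1]`. The step drawn here, read from left to right, is a [2,3]-sigmatropic rearrangement of a propargylic sulfenate to an allenyl sulfoxide. What do you see on the left? S6 carries a methoxyethyl chain and a single bond to O1, and O1 is joined to the methylene carbon C7. C7 is bonded to C9, which has no hydrogen and is tied by a triple bond to the terminal carbon C8, and C8 bears one hydrogen. What do you see on the right? An allene made of C8, C9 and C7, with a methylene end at C7, one hydrogen on C8, and S6 on C8 as the sulfur of a sulfoxide. O1 has no carbon partner on this side. Which bonds are new, and which are gone? C8-S6 forms and C7-O1 breaks. O1-S6 rises to a double bond, C9-C7 rises to a double bond, and C8-C9 is triple on the left and double on the right.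

Each reaction energy is taken between the reactant and the product, each at its lowest located minimum; the energies are electronic, in the gas phase; both levels are run on one set of geometries, from B3LYP-D3(BJ)/def2-SVP. For this step the calculation gives a reaction energy of 3.1 kcal/mol at B3LYP-D3(BJ)/def2-SVP and of -5.0 kcal/mol at ωB97M-V/def2-TZVP; that is a shift of -8.1 kcal/mol; the two levels give the reaction energy opposite signs. Among the 89 steps counted for this class, the shift has its median at -7.8 kcal/mol; -9.2 kcal/mol to -6.7 kcal/mol holds eight of ten; this step, one of those counted, lies inside that span. As to a further step of the class, its reaction energy at B3LYP-D3(BJ)/def2-SVP less 7.8 kcal/mol stands for the one at ωB97M-V/def2-TZVP, allowing 1.4 kcal/mol, as far as that span reaches from the median; it is the shift's spread that the margin measures: how near either level comes to the true value is another matter. Applied to this step, the rule turns 3.1 kcal/mol into -4.7 kcal/mol (less 7.8 kcal/mol), where ωB97M-V/def2-TZVP gives -5.0 kcal/mol, a gap of 0.3 kcal/mol, inside the margin.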